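In `CNC(=O)[C@@H:7]([CH2:2][CH:6]=[CH2:1])[CH:8]=[CH2:9]` the atom C7 carries four different groups: a hydrogen, the methylamide group through its carbonyl carbon, the vinyl unit of C8 and C9, and the allyl unit of C2, C6 and C1. C7 is thus a stereocentre. C2 is a methylene group, and C1 and C9 are the methylene ends of the two double bonds. Read along the carbons, the chain runs C9, C8, C7, C2, C6, C1: six carbons, a double bond at each end, and the single bond C2-C7 in the middle. The amide group stands on C7, at one end of that middle bond, and the other five chain atoms carry hydrogen alone.

The reaction as drawn is `CNC(=O)[C@@H:7]([CH2:2][CH:6]=[CH2:1])[CH:8]=[CH2:9]>>CNC(=O)/[CH:7]=[CH:8]/[CH2:9][CH2:1][CH:6]=[CH2:2]`. Setting the two sides against each other gives the changes. C1, a methylene end in the reactant, is bonded to C9 in the product, so C1-C9 forms. C7 and C2 are joined on the left and apart on the right, so C2-C7 breaks. One bond forms and one breaks. The double bonds shift by one position along the chain: the one at C8 and C9 now lies at C7 and C8, and the one at C1 and C6 now lies at C6 and C2. No atom leaves and no hydrogen moves, so the product is an isomer of the reactant.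

The product looks different around the amide group. C7 is now an alkene carbon holding one hydrogen and the amide group, and the stereocentre is gone. Its double bond lies directly beside the amide carbonyl, with the amide group and C9 trans across it. C9 and C1 are both methylene groups, and they link this double bond to a vinyl unit made of C6 and C2. At the transition state the reacting atoms form a ring of six atoms, and its shape is boat, with the amide carbonyl s-trans to the forming C7-C8 double bond.

No structure was relaxed in a solvent: each number there rests on single points at the gas-phase geometries and is set against the gas phase; energies are electronic, at B3LYP-D3(BJ)/def2-SVP, the barrier counted from the minimum at the reactant end of the path; 0.5 kcal/mol or less counts as about the same. The calculation gives this step a barrier of 39.2 kcal/mol in the gas phase. Acetonitrile lowers the barrier by 2.3 kcal/mol in the conductor-like model and lowers it by 2.5 kcal/mol in SMD. Toluene lowers the barrier by 1.2 kcal/mol in the conductor-like model and lowers it by 1.3 kcal/mol in SMD. In the conductor-like model the barrier comes out 1.1 kcal/mol lower in acetonitrile than in toluene. The charges are IAO charges. The labelled atoms are the six chain carbons C1, C2, C6, C7, C8 and C9, and at them C1-C9 forms, C2-C7 breaks, C6-C2 rises to a double bond, C7-C8 rises to a double bond, C1-C6 drops to a single bond and C8-C9 drops to a single bond. The labelled atoms bear about as much charge, whatever its sign, at the transition state as at the reactant end of the path. Take 100 steps computed alike whose labelled atoms bear about as much charge, signs aside, at the transition state: acetonitrile in the conductor-like model lowers the barrier in 48 of them, leaves it about the same in 35 and raises it in 17; this step is among the 48 with the lower barrier; in SMD acetonitrile lowers this step's barrier. B3LYP-D3(BJ)/def2-SVP puts this step's gas-phase barrier too low: on the same geometries ωB97M-V/def2-TZVP gives 46.7 kcal/mol.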